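Let us put the step on the board and simply look at it: `C[C:8](C)([NH:5][CH2:2][CH3:4])[CH3:3]>>C[C:8](C)=[CH2:3].[NH:5]=[CH2:2].[CH4:4]`. To the forecaster this was a cyclic fragmentation of one secondary amine into three closed-shell pieces. We can read the bookkeeping off the drawing. H3 leaves C3, a methyl carbon of the tert-butyl group, and lands on C4, the terminal methyl carbon of the ethyl group. C4-H3 forms, while C3-H3, C2-C4 and C8-N5 break. C8-C3 rises to a double bond in `[CH2:3]=[C:8](C)C`, C2-N5 rises to a double bond in `[CH2:2]=[NH:5]`, and `[CH4:4]` carries off C4 with the former H3. The reacting atoms form a ring of six atoms: C3, H3, C4, C2, N5 and C8.

The forecaster reasoned that nothing in the molecule would lower this path much. It expected the nitrogen lone pair and the tertiary carbon C8 to make the carbon-nitrogen cleavage the easiest part. The forecaster judged the hydrogen transfer between two saturated carbons and the cleavage of C2-C4 to be the hard parts. It reasoned that both would have to move a long way before any stabilizing double bond existed. It argued that going from one molecule to three would be uphill in enthalpy, so the transition state should sit late. At that point the heavy-atom bonds should be largely broken and the new carbon-hydrogen bond should be mostly made. The forecaster concluded that the barrier should stand above those of ordinary retro-ene steps. C2-C4 was expected to be stretched past a single bond but still within interaction range. C3-H3 should likewise be stretched toward the product side.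

Now we turn to the calculation, and we begin with a convention: unless something else is named, an energy here is an electronic energy at M06-2X/def2-TZVP on geometries from B3LYP-D3(BJ)/def2-SVP in the gas phase, and a barrier is counted from the minimum at the reactant end of the path. The step as a whole carries a 32.9 kcal/mol reaction energy in electronic energy between the minima at the two ends of the path at M06-2X/def2-TZVP//B3LYP-D3(BJ)/def2-SVP in the gas phase. For the climb itself, the calculation gives a barrier of 97.5 kcal/mol in electronic energy above the minimum at the reactant end of the path at M06-2X/def2-TZVP//B3LYP-D3(BJ)/def2-SVP in the gas phase. The blind forecast of 85.0 kcal/mol for the barrier in electronic energy above the minimum at the reactant end of the path at M06-2X/def2-TZVP//B3LYP-D3(BJ)/def2-SVP in the gas phase came out 12.5 kcal/mol too low.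

Let us follow the migrating hydrogen through the geometry. H3 sits on C3 with a C3-H3 distance of 1.10 Å at the reactant end of the path, and the optimised structure then has a C3-H3 distance of 1.53 Å at the transition state. The forecast of 1.40 Å for C3-H3 came out 0.13 Å too short. On the receiving side, the computed path has a C4-H3 distance of 1.31 Å, and then a C4-H3 distance of 1.10 Å at the product end of the path.

We move along the ring to the ethyl group. Here C2-C4 has a C2-C4 distance of 1.54 Å at the reactant end of the path, and then a C2-C4 distance of 2.46 Å at the transition state. The forecast of 2.20 Å for C2-C4 came out 0.26 Å too short. The bond to the tertiary carbon remains on our list: C8-N5 has a C8-N5 distance of 1.47 Å at the reactant end of the path, and then a C8-N5 distance of 1.58 Å at the transition state.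

For the bonding we need a second convention: the charges are IAO charges and the bond orders are of Wiberg's kind, in the IAO basis, at B3LYP-D3(BJ)/def2-SVP. Around the ring, N5 carries a charge of -0.41 e on N5 at the reactant end of the path, and then a charge of -0.25 e on N5 at the transition state. On the methyl carbon that receives the hydrogen, C4 carries a charge of -0.40 e on C4 at the reactant end of the path, and then a charge of -0.56 e on C4 at the transition state.

What do the bond orders say at the saddle region? The hydrogen in transit shows a C4-H3 bond order of 0.58 and a C3-H3 bond order of 0.37. C4-H3 has made 60% of its change in bond order, and C3-H3 has made 62% of its change in bond order. Along the path C3-H3 and C4-H3 change together. The heavy-atom bonds that break show a C2-C4 bond order of 0.26 at the transition state and a C8-N5 bond order of 0.79. C2-C4 has made 75% of its change in bond order, while C8-N5 has made 20% of its change in bond order. C8-N5, which was expected to cleave most easily, thus falls short of the forecast that the heavy-atom bonds would be largely broken. The remaining two bonds on our list show a C2-N5 bond order of 1.50 and a C8-C3 bond order of 1.11. On average the four forming and breaking bonds stand at 54% of their change in bond order. The blind forecast that the transition state would be late does not hold: the transition state is central.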